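`Br[C:2]#[N+:8][O-:4].CSC1=CC(=O)[CH:5]=[CH:9]C1=O`

How high is the barrier of this step, and how far does the number differ from one level of theory to another?

Start with what the drawing shows at the atoms that react. In the first molecule C2 carries a bromine and is triple-bonded to N8; N8 bears a formal positive charge and holds O4, which bears a formal negative charge. In the second molecule C5 and C9 are the two carbons of a ring double bond, each with one hydrogen, and each sits next to a carbonyl carbon. The methylthio group stands on the ring's other double bond, on the carbon beside the carbonyl that C9 is joined to.

The step as drawn is `Br[C:2]#[N+:8][O-:4].CSC1=CC(=O)[CH:5]=[CH:9]C1=O>>CSC1=CC(=O)[C@@H:5]2[O:4][N:8]=[C:2](Br)[C@@H:9]2C1=O`. The step drawn here, read from left to right, is a 1,3-dipolar cycloaddition of a nitrile oxide to an alkene. Two bonds form: C2-C9 and O4-C5. C9-C5 drops to a single bond, and C2-N8 drops to a double bond. At the saddle point the reacting atoms form a ring of five atoms.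

That saddle point and the minima on both sides were optimised at B3LYP-D3(BJ)/def2-SVP, and each other level in this answer is a single point on those geometries. Two questions stand open. How high is the saddle point at the geometry's own level? And how far from that number does each other level lie?

The setting, unless another is named: electronic energy, B3LYP-D3(BJ)/def2-SVP, the gas phase, with a barrier measured from the separated molecules. The calculation finds a barrier of 2.5 kcal/mol at B3LYP-D3(BJ)/def2-SVP in the gas phase, in electronic energy, above the separated molecules. Between the two sides of the step stands a -39.9 kcal/mol reaction energy at B3LYP-D3(BJ)/def2-SVP in the gas phase, in electronic energy, between the separate, relaxed molecules of the two sides.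

Now take the dispersion term off the geometry's own level. What remains is a barrier of 11.2 kcal/mol at B3LYP/def2-SVP//B3LYP-D3(BJ)/def2-SVP in the gas phase, in electronic energy, above the separated molecules. Beside it stands a -32.4 kcal/mol reaction energy at B3LYP/def2-SVP//B3LYP-D3(BJ)/def2-SVP in the gas phase, in electronic energy, between the separate, relaxed molecules of the two sides. At B3LYP-D3(BJ)/def2-SVP, in electronic energy, the D3(BJ) dispersion term lowers the barrier, counted from the separated molecules, by 8.7 kcal/mol.

The next two levels share a name and differ in basis set. One of them comes to a barrier of 6.6 kcal/mol at M06-2X/6-31G(d)//B3LYP-D3(BJ)/def2-SVP in the gas phase, in electronic energy, above the separated molecules. Beside that barrier stands a -50.6 kcal/mol reaction energy at M06-2X/6-31G(d)//B3LYP-D3(BJ)/def2-SVP in the gas phase, in electronic energy, between the separate, relaxed molecules of the two sides. With B3LYP-D3(BJ)/def2-SVP as the reference, M06-2X/6-31G(d)//B3LYP-D3(BJ)/def2-SVP gives a barrier, counted from the separated molecules, that is 4.1 kcal/mol higher, in electronic energy in the gas phase.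

The other of the pair gives a barrier of 10.9 kcal/mol at M06-2X/def2-TZVP//B3LYP-D3(BJ)/def2-SVP in the gas phase, in electronic energy, above the separated molecules. Alongside it comes a -43.0 kcal/mol reaction energy at M06-2X/def2-TZVP//B3LYP-D3(BJ)/def2-SVP in the gas phase, in electronic energy, between the separate, relaxed molecules of the two sides. With B3LYP-D3(BJ)/def2-SVP as the reference, M06-2X/def2-TZVP//B3LYP-D3(BJ)/def2-SVP gives a barrier, counted from the separated molecules, that is 8.4 kcal/mol higher, in electronic energy in the gas phase.

Two further levels remain, each with a name of its own. The first of these brings a barrier of 7.5 kcal/mol at ωB97X-D/def2-SVP//B3LYP-D3(BJ)/def2-SVP in the gas phase, in electronic energy, above the separated molecules. With it goes a -45.7 kcal/mol reaction energy at ωB97X-D/def2-SVP//B3LYP-D3(BJ)/def2-SVP in the gas phase, in electronic energy, between the separate, relaxed molecules of the two sides. With B3LYP-D3(BJ)/def2-SVP as the reference, ωB97X-D/def2-SVP//B3LYP-D3(BJ)/def2-SVP gives a barrier, counted from the separated molecules, that is 5.0 kcal/mol higher, in electronic energy in the gas phase.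

The last brings a barrier of 4.9 kcal/mol at PBE0-D3(BJ)/def2-TZVP//B3LYP-D3(BJ)/def2-SVP in the gas phase, in electronic energy, above the separated molecules. With it goes a -44.6 kcal/mol reaction energy at PBE0-D3(BJ)/def2-TZVP//B3LYP-D3(BJ)/def2-SVP in the gas phase, in electronic energy, between the separate, relaxed molecules of the two sides. With B3LYP-D3(BJ)/def2-SVP as the reference, PBE0-D3(BJ)/def2-TZVP//B3LYP-D3(BJ)/def2-SVP gives a barrier, counted from the separated molecules, that is 2.4 kcal/mol higher, in electronic energy in the gas phase.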